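I start from the drawing: `Clc1ccc([CH:7]=[N+:5]=[N-:6])cc1.C/[CH:2]=[CH:9]\C=O>>C[C@@H:2]1[N:6]=[N:5][C@@H:7](c2ccc(Cl)cc2)[C@@H:9]1C=O`. C7 carries the chlorophenyl ring and one hydrogen, and it is bonded to N5. N5 bears the formal plus charge. N6, the end nitrogen, bears the formal minus charge. On the other partner, C2 carries the methyl group and C9 carries the aldehyde group. A double bond joins C9 and C2.

Two bonds form: C7-C9 and N6-C2. C9-C2 drops to a single bond. C7-N5 drops to a single bond. The product has a ring of five atoms, with C2, N6, N5, C7 and C9 in it.

The step drawn here, read from left to right, is a 1,3-dipolar cycloaddition of a diazo compound to an alkene.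

I fix the structures now. The saddle point and the minima on both sides were optimised at B3LYP-D3(BJ)/def2-SVP. At the saddle point the reacting atoms form a ring of five atoms, and the carbonyl group on C9 is s-trans. Every other level is a single point on those geometries. How high is the barrier at each level? How far does each value stand from the value at the level of the geometries?

I need a convention: energies are given in electronic energy at B3LYP-D3(BJ)/def2-SVP in the gas phase and a barrier is counted from the separated molecules, unless something else is named. The calculation gives the step a 10.0 kcal/mol barrier above the separated molecules, in electronic energy at B3LYP-D3(BJ)/def2-SVP in the gas phase.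

Now the single points, one name at a time. The first of them brings an 11.0 kcal/mol barrier above the separated molecules, in electronic energy at M06-2X/6-31G(d)//B3LYP-D3(BJ)/def2-SVP in the gas phase. A new basis set brings an 11.7 kcal/mol barrier above the separated molecules, in electronic energy at M06-2X/6-311+G(d,p)//B3LYP-D3(BJ)/def2-SVP in the gas phase. I move to the next name. Here the step has a 13.3 kcal/mol barrier above the separated molecules, in electronic energy at ωB97X-D/def2-SVP//B3LYP-D3(BJ)/def2-SVP in the gas phase. Then comes a 14.9 kcal/mol barrier above the separated molecules, in electronic energy at ωB97X-D/def2-TZVP//B3LYP-D3(BJ)/def2-SVP in the gas phase. The last single point brings a 12.7 kcal/mol barrier above the separated molecules, in electronic energy at ωB97X-D/6-311+G(d,p)//B3LYP-D3(BJ)/def2-SVP in the gas phase.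

What about the far end of the path? I take the levels in the same order. The step starts with a -26.7 kcal/mol reaction energy between the separate, relaxed molecules of the two sides, in electronic energy at B3LYP-D3(BJ)/def2-SVP in the gas phase. The first single point brings a -37.3 kcal/mol reaction energy between the separate, relaxed molecules of the two sides, in electronic energy at M06-2X/6-31G(d)//B3LYP-D3(BJ)/def2-SVP in the gas phase. The second brings a -34.3 kcal/mol reaction energy between the separate, relaxed molecules of the two sides, in electronic energy at M06-2X/6-311+G(d,p)//B3LYP-D3(BJ)/def2-SVP in the gas phase. The third brings a -35.2 kcal/mol reaction energy between the separate, relaxed molecules of the two sides, in electronic energy at ωB97X-D/def2-SVP//B3LYP-D3(BJ)/def2-SVP in the gas phase. The fourth brings a -31.8 kcal/mol reaction energy between the separate, relaxed molecules of the two sides, in electronic energy at ωB97X-D/def2-TZVP//B3LYP-D3(BJ)/def2-SVP in the gas phase. The fifth brings a -34.7 kcal/mol reaction energy between the separate, relaxed molecules of the two sides, in electronic energy at ωB97X-D/6-311+G(d,p)//B3LYP-D3(BJ)/def2-SVP in the gas phase.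

Back to the barrier, and to the second question. I set each single point against the level of the geometries, keeping the same order.

For the first pair, from B3LYP-D3(BJ)/def2-SVP to M06-2X/6-311+G(d,p)//B3LYP-D3(BJ)/def2-SVP the barrier, counted from the separated molecules, rises by 1.7 kcal/mol; both barriers are in electronic energy in the gas phase. I go on to another pair: from B3LYP-D3(BJ)/def2-SVP to ωB97X-D/def2-SVP//B3LYP-D3(BJ)/def2-SVP the barrier, counted from the separated molecules, rises by 3.3 kcal/mol; both barriers are in electronic energy in the gas phase. The next pair is this: from B3LYP-D3(BJ)/def2-SVP to ωB97X-D/def2-TZVP//B3LYP-D3(BJ)/def2-SVP the barrier, counted from the separated molecules, rises by 4.9 kcal/mol; both barriers are in electronic energy in the gas phase. I close with the remaining pair: from B3LYP-D3(BJ)/def2-SVP to ωB97X-D/6-311+G(d,p)//B3LYP-D3(BJ)/def2-SVP the barrier, counted from the separated molecules, rises by 2.7 kcal/mol; both barriers are in electronic energy in the gas phase.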